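`CC(=O)/[CH:1]=[N+:9](/C)[O-:3].COC[C:2]#[N:8]>>COC[C:2]1=[N:8][C@@H:1](C(C)=O)[N:9](C)[O:3]1`

`CC(=O)/[CH:1]=[N+:9](/C)[O-:3].c1coc([C:2]#[N:8])n1>>CC(=O)[C@@H:1]1[N:9](C)[O:3][C:2](c2ncco2)=[N:8]1`

The two reactions drawn here belong to one class: read from left to right, each is a 1,3-dipolar cycloaddition of a nitrone to a cyano group.

One group is swapped between the two drawings: the methoxymethyl member carries a methoxymethyl group on the nitrile carbon C2, and the oxazol-2-yl member carries an oxazol-2-yl group on that same carbon. The changed group therefore sits directly on an atom that takes a new bond. Methoxymethyl is a methylene carbon bearing a methoxy group, and that methylene carbon is the one joined to C2. Oxazol-2-yl is a five-membered ring holding one oxygen and one nitrogen, joined to C2 through the ring carbon between those two atoms. The nitrone is the same molecule in both reactions. Its C1 is double-bonded to N9 and bears a hydrogen and an acetyl group; N9 bears a methyl group and O3, with the positive charge on N9 and the negative charge on O3. In the nitrile, C2 is triple-bonded to N8. Two bonds form, C1-N8 and O3-C2. C1-N9 drops to a single bond, and N8-C2 ends as a double bond. As drawn, no pair of atoms comes apart. Each product is a ring of the five atoms C1, N8, C2, O3 and N9, with the acetyl, methyl and changed groups as its substituents.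

The zero of both barriers is the separated molecules; gaps of 1.0 kcal/mol or less are left uncalled; the numbers compared are electronic energies at B3LYP-D3(BJ)/def2-SVP; the energies in both media rest on the geometries optimised in the gas phase.

The methoxymethyl member's barrier stands at 11.2 kcal/mol and the oxazol-2-yl member's at 12.1 kcal/mol in the gas phase; the gap, 0.9 kcal/mol, is too close to call.

The methoxymethyl member comes to a barrier of 15.7 kcal/mol in a conductor-like polarizable continuum model of acetonitrile, the oxazol-2-yl member to one of 13.9 kcal/mol; the gap is 1.8 kcal/mol, and the lower barrier is the oxazol-2-yl member's.

The change from the gas phase to the conductor-like model of acetonitrile moves the methoxymethyl member's barrier by +4.5 kcal/mol and the oxazol-2-yl member's by +1.8 kcal/mol; the oxazol-2-yl member's barrier less the methoxymethyl member's makes a gap of +0.9 kcal/mol before the change and of -1.8 kcal/mol after, a move of 2.7 kcal/mol.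

With 36 pairs of 31 reactions of this class counted, a barrier's move has a median size of 4.1 kcal/mol, a gap's move one of 1.1 kcal/mol, and eight of ten gaps move by no more than 2.8 kcal/mol; of the 26 pairs whose gap is called in the gas phase, the order in the conductor-like model of acetonitrile is the same in 23, the reverse in none and too close to call in 3; this pair is one of those counted.

With a further pair of the class in view, the gap in the conductor-like model of acetonitrile is usually found within 2.8 kcal/mol of the gap in the gas phase; a single barrier is another matter: its median move, 4.1 kcal/mol, is at least twice the gap's, 1.1 kcal/mol; these numbers are on the change of medium alone, not on how true the continuum model is.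

This pair's gap moves by 2.7 kcal/mol, within the allowance of 2.8 kcal/mol; the order of the two is too close to call in the gas phase and called in the conductor-like model of acetonitrile, with the oxazol-2-yl member the lower.

How often such an estimate holds was counted on some computed cases of the class; for further cases it may hold less often.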